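`Cc1c[c:3]([Br:1])ccc1-n1nc(Sc2ccc(F)cc2F)ccc1=O.[Cu:4]<-1(<-[n]2c(cccc2)-c2cccc[n]21)[N:2]1CCCC1=O`

The organic partner is an aryl bromide: a benzene ring with bromine Br1 bound at C3, a methyl group two ring positions along, and, across the ring from C3, a nitrogen of a six-membered pyridazinone. That pyridazinone carries a carbonyl beside this nitrogen and, on the carbon next to its second nitrogen, a sulfur bridge to a difluorophenyl ring. Together with its copper partner, it enters the step `Cc1c[c:3]([Br:1])ccc1-n1nc(Sc2ccc(F)cc2F)ccc1=O.[Cu:4]<-1(<-[n]2c(cccc2)-c2cccc[n]21)[N:2]1CCCC1=O>>[Cu:4]<-1([c:3]2ccc(c(c2)C)-n2c(=O)ccc(n2)Sc2ccc(F)cc2F)(<-[n]2ccccc2-c2cccc[n]21)([N:2]1CCCC1=O)[Br:1]`.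

In kind, the step is an oxidative addition of an aryl halide to a neutral copper complex. The drawing names the atoms involved, and the labels C3, Br1, Cu4 and N2 mark them. The origin of energies and structures is OrbMol v2 (a neural network potential). The reading starts at the metal. The ligands on Cu4 at the start include bipyridine and a deprotonated pyrrolidinone. The bipyridine holds Cu4 through both of its ring nitrogens, and the five-membered pyrrolidinone ring holds it through N2. In the drawing Cu4-C3 and Cu4-Br1 form, and C3-Br1 breaks. In the drawn end, Cu4 carries the aryl carbon C3, Br1, N2 and the bipyridine nitrogens together.

The drawing leaves some matters open. Do the partners begin as separate molecules? The two molecules lie together as a single complex at the start. Does the aryl bromide already sit on Cu4 in the starting form? The aryl halide is not yet bound to Cu4 at the start, and its approach is part of the climb. Which spin state carries the path? All three points were computed with paired spins, as a singlet.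

How do the moving atoms stand at each point? C3-Br1 moves from 1.90 Å through 2.26 Å at the top of the barrier to 2.88 Å. Cu4-C3 is 2.02 Å at the top of the barrier and 1.89 Å in the final form. Cu4-Br1 goes from 2.36 Å at the top of the barrier to 2.30 Å in the final form. Cu4-N2 is 1.96 Å at the top of the barrier and 1.90 Å in the final form. The angles at the metal complete the shape. At the top of the barrier the angle C3-Cu4-Br1 is 62°, in the final form 86°, while at the top of the barrier the angle N2-Cu4-C3 is 94°, in the final form 85°.

OrbMol v2 approximates ωB97M-V/def2-TZVPD, and a small network taught at that level on similar steps corrected the electronic energies. The energies follow in order along the path. The zero is the first minimum, with gas-phase electronic energy. The path passes through a saddle point 31.7 kcal/mol above the start. Just one starting arrangement and conformer of the partners was followed. The end lies 25.8 kcal/mol above the start. One nitrogen of the chelating ligand is held only loosely by copper once this step has ended.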